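`C[N@H+:7](c1ccc(Cl)cc1)[BH3-:8].C[CH:4]=[O:1]`

Take the left side of the arrow first. N7 carries a methyl group, a chlorophenyl ring with the chlorine para to N7, the hydrogen H7 and the boron B8. B8 in turn carries H8 and two further hydrogens. In the partner, C4 carries a methyl group and one hydrogen, and it is doubly bonded to O1. Here is the step as drawn: `C[N@H+:7](c1ccc(Cl)cc1)[BH3-:8].C[CH:4]=[O:1]>>C[N:7](c1ccc(Cl)cc1)[BH2:8].C[CH2:4][OH:1]`.

As drawn, from left to right, this step is a transfer of two hydrogens from an amine borane to a carbonyl group.

Now compare the two sides, and you can name the changes yourself. The hydrogen on N7 ends up on O1, and the hydrogen on B8 ends up on C4. H7-O1 forms and H8-C4 forms; H7-N7 breaks and B8-H8 breaks. That makes two bonds forming and two breaking, all in the same step, and C4-O1 drops to a single bond. On the right you find N7 still holding its methyl group and its ring, now with B8 and no hydrogen, and B8 keeps two hydrogens.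

So what do you want to know? How the bonds go, and what the passage costs. Two conventions, then, before you walk the path. What follows is electronic energy at B3LYP-D3(BJ)/def2-SVP in the gas phase, with each barrier counted from the complex of the two partners, wherever nothing else is named. The charges are IAO charges and the bond orders are of Wiberg's kind, in the IAO basis. The path runs in one stage.

Start with the four bonds around H7 and H8. 24% into the stretch of the path in which the bonds change, the electronic energy at B3LYP-D3(BJ)/def2-SVP in the gas phase stands at 10.0 kcal/mol above the complex of the two partners; H7-O1 is 1.52 Å long (bond order 0.16), H8-C4 is 1.70 Å long (0.18), H7-N7 is 1.05 Å long (0.72), B8-H8 is 1.26 Å long (0.77).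

Where does the transition state lie? 39% of the stretch of the path in which the bonds change lies before the transition state.

And how high is it? The calculation gives a 12.4 kcal/mol barrier at B3LYP-D3(BJ)/def2-SVP in the gas phase, in electronic energy, above the complex of the two partners. Beside it stands a 16.5 kcal/mol barrier at ωB97M-V/def2-TZVP//B3LYP-D3(BJ)/def2-SVP in the gas phase, in electronic energy, above the complex of the two partners.

How far have the four bonds changed at that saddle point? The four forming and breaking bonds have made 38% of their change in bond order at the transition state, on average: by that measure (under 40% early, over 60% late) it is early; where it lies on the way, in per cent of the stretch, is another measure.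

Do H7-O1 and H7-N7 change together, or one after the other? Along the path H7-O1 and H7-N7 change together. And the two bonds around H8, how do they stand at the transition state? B8-H8 and H8-C4 are about equally far along at the transition state. Which of the two new bonds has come further? At the transition state, H7-O1 is less advanced than H8-C4.

Now pass the saddle point and look at H7-N7 and B8-H8, the two bonds that break. 77% into the stretch of the path in which the bonds change, the electronic energy at B3LYP-D3(BJ)/def2-SVP in the gas phase stands at 5.5 kcal/mol below the complex of the two partners; H7-O1 is 0.98 Å long (bond order 0.78), H8-C4 is 1.12 Å long (0.86), H7-N7 is 1.77 Å long (0.09), B8-H8 is 1.83 Å long (0.09).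

At 77% of that stretch the path is not yet at its end: the energy there lies 10.5 kcal/mol above the minimum at the product end of the path. The calculation puts the step at a reaction energy of -16.0 kcal/mol at B3LYP-D3(BJ)/def2-SVP in the gas phase, in electronic energy, between the minima at the two ends of the path.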